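Student: Which bonds change when this nitroso ether comes apart, and how high is the barrier of the step?

Tutor: Read the drawing of the reaction: `C[CH2:8][O:3][CH2:4][N:5]=O>>[O:3]=[CH2:4].C[CH2:8][N:5]=O`. C8 is a methylene carbon that bears a methyl group and is bonded to the ether oxygen O3. C4, the other neighbour of O3, is a methylene carbon as well, and it bears the nitroso group through N5, whose only other partner is the terminal oxygen, held by a double bond. A carbon-nitrogen bond forms, a carbon-nitrogen bond breaks, a carbon-oxygen bond breaks and a carbon-oxygen single bond becomes a double bond: this pattern the step shares with the other members of its class, steps that start from one molecule, all from two public data sets, all recomputed at one level. For the class it counts which bonds change and which of them share an atom, nothing else in the molecule; no member has more than 10 non-hydrogen atoms.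

Now read along the chain of this reactant: C8, O3, C4 and N5 stand in a row, with C8 and N5 at its two ends and O3 and C4 between them. One molecule gives two here. C8-O3 breaks and C4-N5 breaks. At the saddle point, the reacting atoms C8, O3, C4 and N5 form a ring of four atoms. C8-N5 forms, and the ethyl group now stands on the nitroso nitrogen in nitrosoethane, `CCN=O`. C4-O3 rises to a double bond, and C4 with its two hydrogens and O3 make up formaldehyde, `C=O`.

One level throughout, B3LYP-D3(BJ)/def2-SVP, gas phase, geometries and harmonic frequencies included; in this class one molecule passes through the saddle point; each barrier is taken from the minimum at the reactant end of the path. To the electronic barrier is added the change in zero-point energy, the energy that a molecule's vibrations keep even at absolute zero. The electronic barrier of this step, 54.1 kcal/mol, becomes 52.3 kcal/mol with zero-point energy: the correction amounts to -1.8 kcal/mol. Counted over 123 of the class's steps, the correction has a median of -1.9 kcal/mol; the middle four fifths reach from -2.9 kcal/mol to -1.2 kcal/mol; the step told here lies inside that range. For a further step of the class: its electronic barrier less 1.9 kcal/mol, margin 1.0 kcal/mol: enough in at least four of five counted steps. What the median correction gives here, 52.2 kcal/mol, misses the computed 52.3 kcal/mol by 0.1 kcal/mol: inside the margin.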